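Start with the molecule as it stands at the reactant end, all bonds as drawn: `C[N:3](C/[C:4](N)=[CH:8]/O)[CH:6]=O`. N3 carries a methyl group, a formyl group whose carbon is C6, and a methylene group. That methylene leads on to C4. C4 bears an amino group and is double-bonded to C8, and C8 carries a hydroxyl group. So N3 and C4 are held apart by one carbon only, and the formyl carbon hangs on N3.

The product is `C[N:3]1C[C@@:4]1(N)[C@H:8](O)[CH:6]=O`. Here N3, the methylene carbon and C4 make a three-membered ring, and the formyl group now stands on C8. Reading one drawing against the other gives the list of changes. C6-C8 forms. N3-C4 forms and closes the small ring. N3-C6 breaks, so the formyl group leaves nitrogen for carbon. C4-C8 drops to a single bond. The four reacting atoms N3, C4, C8 and C6 make up a ring of four at the transition state.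

Several things are open. How high is the climb? Where on the path does the top lie? Does the formyl carbon reach C8 while the small ring closes, or do the two new bonds go one after the other?

Two conventions are needed for reading what comes next. On the energies, energies are given in electronic energy at B3LYP-D3(BJ)/def2-SVP in the gas phase, unless something else is named, and a barrier is counted from the minimum at the reactant end of the path. On the bonds, charges are IAO charges and bond orders are Wiberg bond orders in the IAO basis.

The place to look at the start of the stretch is the formyl carbon: how close is it to C8, how firmly does nitrogen hold it, and how wide is the gap across which the ring has to close? The calculation gives the answer: 1% into the stretch of the path in which the bonds change, the electronic energy at B3LYP-D3(BJ)/def2-SVP in the gas phase stands at 26.4 kcal/mol above the minimum at the reactant end of the path; C6-C8 is 2.68 Å long (bond order 0.02), N3-C4 is 2.41 Å long (0.02), N3-C6 is 1.41 Å long (1.08).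

Next comes the top of the path. As to its place, the calculation finds that the transition state comes at 56% of the stretch of the path in which the bonds change. For its height the calculation gives a barrier of 57.5 kcal/mol in electronic energy above the minimum at the reactant end of the path at B3LYP-D3(BJ)/def2-SVP in the gas phase. A second energy on the same geometries gives a barrier of 57.7 kcal/mol in electronic energy above the minimum at the reactant end of the path at ωB97M-V/def2-TZVP//B3LYP-D3(BJ)/def2-SVP in the gas phase.

Now the question about the two new bonds. Both end at the former double bond, one at C8 and one at C4. On their sequence the calculation finds that along the path N3-C4 lags behind C6-C8.

What remains is the far end of the stretch. There the things to check are whether the formyl carbon is settled on C8, what is left of its tie to nitrogen, and whether the three-membered ring has closed. The calculation shows that 99% into the stretch of the path in which the bonds change, the electronic energy at B3LYP-D3(BJ)/def2-SVP in the gas phase stands at 41.8 kcal/mol above the minimum at the reactant end of the path; C6-C8 is 1.54 Å long (bond order 0.93), N3-C4 is 1.51 Å long (0.84), N3-C6 is 2.33 Å long (0.10).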